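Four bonds change between `C[N:1](C)[CH2:6][CH:5](C)[OH:4]` and `C[N:1](C)[CH:5](C)[CH2:6][OH:4]`. C5-N1 forms and C6-O4 forms, while C5-O4 breaks and C6-N1 breaks. The drawings show the dimethylamino group on C6 and the hydroxyl group on C5 in the reactant, and the two groups in exchanged positions in the product. The four reacting atoms form a ring of four at the transition state. Which other reactions change the same bonds, and what do they tell about this one before its own saddle point is looked at?

What makes these reactions one class: C5-N1 and C6-O4 form, and C5-O4 and C6-N1 break; one reactant molecule; the RGD1 data set, computed anew at B3LYP-D3(BJ)/def2-SVP. Nothing else is shared by rule. The numbers of the class are counted over the 52 reactions of this class from the RGD1 data set that we have computed anew, each with a path of our own that joins its two ends.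

A sceptic asks for geometry before energy. How stretched is the breaking bond to oxygen among these relatives? Their saddle points show a median C5-O4 length of 2.32 Å at the transition states of the class and a 90th-percentile C5-O4 length of 2.44 Å. And the bond to oxygen that forms? At the tight end of the spread stands a 10th-percentile C6-O4 length of 1.78 Å.

What does that knowledge give for the present molecule, when it is kept out of the count? For the bonds to oxygen, the class card's estimate of 2.32 Å for C5-O4 at the transition state, made without this reaction, came out 0.14 Å too long, and the class card's estimate of 2.27 Å for C6-O4 at the transition state, made without this reaction, came out 0.15 Å too long. For the bonds to nitrogen, the class card's estimate of 1.69 Å for C5-N1 at the transition state, made without this reaction, came out 0.09 Å too short, and the class card's estimate of 1.68 Å for C6-N1 at the transition state, made without this reaction, came out 0.05 Å too short. The optimised saddle point itself has C5-N1 at 1.78 Å and C6-O4 at 2.12 Å and C5-O4 at 2.18 Å and C6-N1 at 1.73 Å at the transition state. Which of the two oxygen distances is the greater one? Here C5-O4 at the transition state, 2.18 Å, is longer than C6-O4, 2.12 Å.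

Lengths of unlike bonds are hard to set side by side, and a measure of progress is needed. For that, the bond orders are of Wiberg's kind, in the IAO basis, at B3LYP-D3(BJ)/def2-SVP. On that measure, C5-O4 is further along than C6-O4 at the transition state, and C5-O4 is further along than C6-N1 at the transition state. What about the nitrogen against the incoming oxygen? In the same reading, C5-N1 is further along than C6-O4 at the transition state, and at the transition state, C6-N1 is further along than C6-O4. Where along the path does this point lie? By the calculation, the saddle point is central.

Now the height. What has to be fixed before a number in energy means anything? The convention: unless something else is named, an energy here is an electronic energy at ωB97M-V/def2-TZVP on geometries from B3LYP-D3(BJ)/def2-SVP in the gas phase, and a barrier is counted from the minimum at the reactant end of the path. What is the anchor? The relatives give a median barrier of the class of 80.5 kcal/mol in electronic energy above the minimum at the reactant end of the path. Do their two ends differ in energy? They show a median reaction energy of the class of 0.1 kcal/mol in electronic energy.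

How good is such a median as a forecast for one of its own? The test gives a mean absolute error of 4.8 kcal/mol for the card's own estimate of the barrier in electronic energy (the median of the other members), each member left out in turn. How often does it come close? In that same test, for 31% of the members the left-out estimate lies within two kcal/mol of the calculated barrier.

Then the case at hand: the class card's estimate of 80.3 kcal/mol for the barrier in electronic energy above the minimum at the reactant end of the path at ωB97M-V/def2-TZVP//B3LYP-D3(BJ)/def2-SVP in the gas phase, made without this reaction, came out 8.5 kcal/mol too low. What stands against that estimate? The path of this reaction has an 88.8 kcal/mol barrier in electronic energy above the minimum at the reactant end of the path at ωB97M-V/def2-TZVP//B3LYP-D3(BJ)/def2-SVP in the gas phase. And the balance between its two ends? It comes out as a reaction energy of 3.4 kcal/mol in electronic energy between the minima at the two ends of the path at ωB97M-V/def2-TZVP//B3LYP-D3(BJ)/def2-SVP in the gas phase.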